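I begin with what the forecaster had. It had the drawn structures and the list of bonds that change. It had no number from the calculation. Here is the step as drawn: `c1cc(S(=O)(C[C@@](C)(C(=O)Nc2ccc(C#N)c(c2)C(F)(F)F)[NH2+:9][C@@:2](OC(C)(C)C)([O-:6])Oc2ccccc2)=O)ccc1F.c1[nH:1][c:4](=[O:5])ccc1>>c1cc(ccc1)O[C@@:2]([OH:6])(OC(C)(C)C)[NH:9][C@@](C(=O)Nc1cc(C(F)(F)F)c(C#N)cc1)(C)CS(=O)(=O)c1ccc(cc1)F.[OH:5][c:4]1[n:1]cccc1`

What happens here is a proton relay through 2-pyridone that turns a zwitterionic tetrahedral adduct into the neutral one.

I read the left side. N9 bears H9 and a positive charge. O6 bears a negative charge. Both N9 and O6 sit on C2. In the ring, N1 bears H1 and C4 bears O5. I read the right side. O6 bears the former H1 and O5 bears the former H9. So two bonds form, O6-H1 and H9-O5. Two bonds break, N9-H9 and N1-H1.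

Now I retell the forecast. The forecaster reasoned that the charge separation on C2 should be very costly. It reasoned that cancelling those charges should release much energy. The forecaster judged that the hydroxy form of the ring should cost little next to that gain. It expected the barrier to come mainly from small adjustments of the two partners.

The forecaster then turned to the two protons. It reasoned that O6 should be strongly basic and the pyridone hydrogen fairly acidic. It expected H1 to run to O6 with almost no resistance. It expected H9 to be the late mover. The forecaster pictured H9 closer to N9 than to O5 at the transition state. It expected N9-H9 to be stretched beyond a normal ammonium length. It expected the forming H9-O5 contact to be the longer of the two.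

I commit to that and turn to the calculation. For the numbers, gas-phase electronic energy is meant, counted from the minimum on the reactant side, if nothing else is said; in that minimum the molecules lie together as one complex.

The origin of both energies and geometries is the neural network potential OrbMol v2.

I take the height first. The computation shows a 5.7 kcal/mol barrier. The blind guess of 3.0 kcal/mol for the barrier lies 2.7 kcal/mol under the calculated value. The barrier belongs to a single starting conformer.

Then I weigh the two sides. Next comes a reaction energy of -3.7 kcal/mol between the path's two minima, where the products remain together as one complex.

Now the geometry, with H1 first. The reactant has an N1-H1 separation of 1.04 Å at the path's reactant end. The saddle point shows N1-H1 of length 1.28 Å at the saddle point and O6-H1 measuring 1.19 Å in the transition state. The product side has an O6-H1 distance of 0.99 Å in the path's last minimum.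

I want bond orders too. Wiberg bond orders were computed with GFN2-xTB. For H1, the saddle point shows N1-H1 with a bond order of 0.43 in the transition state and O6-H1 with a bond order of 0.44. Around C2 and in the ring, the same structure shows C2-O6 with a bond order of 1.14, N9-C2 with a bond order of 0.84 and O5-C4 with a bond order of 1.33. For H9, the saddle point shows N9-H9 with a bond order of 0.52 and H9-O5 with a bond order of 0.35.

Now the lengths around H9. The reactant has an N9-H9 distance of 1.05 Å at the path's start. The saddle point has an N9-H9 separation of 1.21 Å at the transition state. The guess of 1.17 Å for N9-H9 is 0.04 Å shorter than the calculated value. On the oxygen side, the saddle point has H9-O5 at 1.29 Å at the saddle point. The forecast of 1.38 Å for H9-O5 is 0.09 Å longer than the calculated value. The potential stands in for ωB97M-V in def2-TZVPD. The energy of the saddle point was lowered by three tenths of a kcal/mol, a correction fitted to DFT on like steps.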